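Let us start with what you can read off the drawing. The reactant is `C[C:3]([CH:9]=[C:1]=O)=[C:5](C)C`. C3 carries one methyl group and is double-bonded to C5, which carries two methyl groups. C3 is also joined to C9, a carbon with one hydrogen, and C9 is double-bonded to C1, which in turn is double-bonded to oxygen. The product is `C[C:3]12[C:1](=O)[CH:9]1[C:5]2(C)C`.

Which bonds must change? Two new bonds are needed. C3-C1 forms. C5-C9 forms. The double bond C3-C5 drops to a single bond, and the double bond C9-C1 drops to a single bond. Count the rings in the product and you find two three-membered rings that share the edge between C3 and C9. The four reacting carbons make up a ring of four atoms at the transition state.

What would one expect from the structures alone? A forecaster who saw no number reasoned as follows. The forecaster judged that two small fused rings built from an open chain should make the step costly in energy, and that the transition state should therefore be late. The forecaster argued that C1 would be the site open to attack by C3. It reasoned that positive character would then develop on C5, where two methyl groups could carry it, and that the oxygen would take up the negative character. On the sequence it expected the bond from C3 to the carbonyl carbon to form earlier than the second closure. The forecaster thought that the second ring closure would come as a separate second stage through a single transition state. It also guessed a barrier, arguing that a closure of this kind should be formally forbidden as a single event (a mistake, since it is thermally allowed when one double bond reacts suprafacially and the other antarafacially) and that the product should be costly to make.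

Now follow the path yourself. Two conventions are needed for that. For the energies, the level is B3LYP-D3(BJ)/def2-SVP in the gas phase and the energies are given in electronic energy, unless something else is named; a barrier is counted from the minimum at the reactant end of the path. For the bonds, by bond order is meant the Wiberg bond order in the IAO basis.

Where do the two pairs of carbon atoms stand at the start of the stretch? The calculation finds that 2% into the stretch of the path in which the bonds change, the electronic energy at B3LYP-D3(BJ)/def2-SVP in the gas phase stands at 25.1 kcal/mol above the minimum at the reactant end of the path; C3-C1 is 2.23 Å long (bond order 0.10), C5-C9 is 2.40 Å long (0.03).

Next, look at the top of the profile and ask again how close each pair has come. There the calculation finds that 56% into that stretch the energy stands at 59.0 kcal/mol; C3-C1 is 1.65 Å long (bond order 0.66), C5-C9 is 2.17 Å long (0.36).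

How high is the climb? The calculation gives a barrier of 59.0 kcal/mol in electronic energy above the minimum at the reactant end of the path at B3LYP-D3(BJ)/def2-SVP in the gas phase. On the same geometries a second level gives a barrier of 58.7 kcal/mol in electronic energy above the minimum at the reactant end of the path at ωB97M-V/def2-TZVP//B3LYP-D3(BJ)/def2-SVP in the gas phase. On the height, the blind forecast of 45.0 kcal/mol for the barrier in electronic energy above the minimum at the reactant end of the path at B3LYP-D3(BJ)/def2-SVP in the gas phase came out 14.0 kcal/mol too low.

Where on the path does the saddle point sit? On its position, the blind forecast that the transition state would be late does not hold: judged by how far the bond changes have come, the transition state is central.

Which of the two new bonds moves when? On the sequence, the forecast that C3-C1 would change before C5-C9 along the path holds: along the path C5-C9 lags behind C3-C1.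

And what of the overall form of the path? On that point, the forecast that the path would run in two stages does not hold: along the path the bonds change in one stage.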